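Which groups sit at the reacting atoms can be read straight off the drawing: `C[N+:5]([CH-:6][C:8](CC#N)=[CH2:4])=[CH2:3]>>C[N:5]1[CH:6]=[C:8](CC#N)[CH2:4][CH2:3]1`.

The step drawn here, read from left to right, is a 1,5-electrocyclisation of a C-vinyl azomethine ylide.

What sits on the reactant? It is an open-chain ylide, neutral overall, with a formal positive charge on N5 and a formal negative charge on C6. A methyl group stands on N5, and a cyanomethyl group stands on C8. C3 and C4 are the two methylene ends of the chain: C3 is double-bonded to N5, and C4 is double-bonded to C8.

What is the product? It is a neutral five-membered ring holding one nitrogen, N5, and four carbons, and it carries no formal charge.

Which bonds differ between the two sides? The one new bond is C3-C4, which joins the two methylene ends and closes the ring. No bond between two atoms is gone on the product side. Three bonds change as drawn: N5-C3 drops to a single bond, C8-C4 drops to a single bond, and C6-C8 rises to a double bond.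

For both reaction energies the reactant side's energy is taken off the product side's: a difference between the reactant and the product, each at its lowest located minimum; in this class one molecule becomes another; a single level serves throughout, B3LYP-D3(BJ)/def2-SVP in the gas phase, for geometries and harmonic frequencies too; 298.15 K, every species an ideal gas at 1 atm.

The electronic reaction energy of this step, -38.7 kcal/mol, becomes -35.7 kcal/mol in free energy: the correction amounts to +3.0 kcal/mol.

By itself the entropy term is +1.9 kcal/mol: no molecule is gained or lost, so little free motion is traded for vibration or back; zero-point energy and thermal enthalpy make up the other +1.1 kcal/mol of the correction.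

For the 14,077 computed steps of whatever class in which one molecule becomes another, the largest with 26 non-hydrogen atoms, the median of the corrections is 0.0 kcal/mol and four in five fall between -1.7 kcal/mol and +2.8 kcal/mol; a step of an unknown class can go by its electronic reaction energy alone, give or take 2.8 kcal/mol.

Within the class, over 124 counted steps, the correction has its median at +2.7 kcal/mol; +2.1 kcal/mol to +3.2 kcal/mol holds four of five; this step lies inside that range.

To estimate the reaction energy in free energy of a further step of this class, add 2.7 kcal/mol to its electronic reaction energy and allow 0.6 kcal/mol, as far as that range reaches from the median; such a margin covers the correction alone and says nothing of how accurate either reaction energy is.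

Here the rule by the count of molecules leaves -38.7 kcal/mol as it stands, and the calculation gives -35.7 kcal/mol: a gap of 3.0 kcal/mol, outside that rule's margin of 2.8 kcal/mol.

With the class's median instead, -38.7 kcal/mol plus 2.7 kcal/mol makes -36.0 kcal/mol, 0.3 kcal/mol away from the computed -35.7 kcal/mol, inside the class's margin of 0.6 kcal/mol; of the two the class's rule lands nearer.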